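Which bonds change when this open-chain molecule closes its ring, and how large is the barrier to that closure?

Look at the reacting atoms as they are drawn: `COC[C:4](=[O:1])[N-:3][N+:2]#[C:8]c1ccccc1>>COC[c:4]1[o:1][c:8](-c2ccccc2)[n:2][n:3]1`.

The step drawn here, read from left to right, is a ring closure of an N-acyl nitrile imine to a 1,3,4-oxadiazole.

Take the left side atom by atom. C4 is a carbonyl carbon: it has a double bond to O1, a single bond to N3, and a methoxymethyl group as its third substituent. That group is joined to C4 through its methylene carbon, and its ether oxygen lies beyond that carbon, outside the chain of labelled atoms. N3 carries the formal negative charge and has two neighbours, C4 and N2. N2 carries the formal positive charge and is linked to N3 by a single bond and to C8 by a triple bond. C8 ends the chain, with a phenyl group as its other substituent. The two formal charges sit on adjacent atoms and cancel, so the molecule is neutral overall. The labelled chain runs O1, C4, N3, N2, C8, and its two ends, O1 and C8, are not bonded in the reactant.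

Now the changes, with the ring drawn in localised bonds. One bond forms: C8-O1, joining the two ends of the chain. No bond breaks as drawn. C4-O1 drops to a single bond. N3-C4 rises to a double bond. The triple bond C8-N2 becomes a double bond. The product has a new five-membered ring with no formal charges; O1 is now bonded to two carbons, C4 bears the methoxymethyl group, and C8 bears the phenyl group.

B3LYP-D3(BJ)/def2-SVP, gas phase, for energies, geometries and harmonic frequencies alike; in this class one molecule passes through the saddle point, and both barriers count from the reactant at its lowest located minimum.

Zero-point energy is what a molecule's vibrations keep at absolute zero; a barrier takes in its change from starting point to saddle point.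

The barrier goes from 6.6 kcal/mol in electronic energy to 6.3 kcal/mol with zero-point energy: by -0.3 kcal/mol.

97 reactions of the class are counted: their median correction is -0.4 kcal/mol, and four of five run from -0.5 kcal/mol to -0.3 kcal/mol.

A margin of 0.1 kcal/mol around the electronic barrier less 0.4 kcal/mol took in at least four in five of these reactions: keep it for a further reaction.

For this reaction the median correction gives 6.2 kcal/mol, the computed barrier 6.3 kcal/mol: a gap of 0.1 kcal/mol, inside the margin.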